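Look at this reaction with me: `C[N:5]([C:6](N)=[O:8])[C:2](N)=O>>C/[N:5]=[C:6](\N)[O:8][C:2](N)=O`. What sits on the reacting atoms? You find N5 carrying a methyl group and two carbonyl carbons, C2 and C6, and each of those two carbons bears an amino group as well. In this step, as in every member of its class, a carbon-oxygen bond forms, a carbon-nitrogen bond breaks, a carbon-nitrogen single bond becomes a double bond and a carbon-oxygen double bond becomes a single bond; the members are steps that start from one molecule, all from two public data sets and recomputed here. The class takes in which changing bonds share an atom and leaves out all else in a structure; in size the members go up to 10 non-hydrogen atoms. Now take the step itself. The reactant, `C[N:5]([C:6](N)=[O:8])[C:2](N)=O`, is one open-chain molecule in which N5 holds both carbonyl groups, and the two arms on N5 are drawn alike. Which atoms react? You can read all four changes off the labels. O8, the carbonyl oxygen on C6, takes up C2, and the new bond C2-O8 forms. N5 gives up that same carbon, and N5-C2 breaks. Between the atoms of the other arm, N5-C6 rises to a double bond and C6-O8 drops to a single bond. What shape do the reacting atoms take at the saddle point? There N5, C6, O8 and C2 form a ring of four atoms. And what is new in the product, `C/[N:5]=[C:6](\N)[O:8][C:2](N)=O`? O8 now bridges C6 and C2, C6 bears its amino group and a double bond to N5, and N5 bears that double bond and the methyl group. Both barriers are electronic energies in the gas phase, counted from the minimum at the reactant end of the path, on geometries from B3LYP-D3(BJ)/def2-SVP. Between B3LYP/def2-SVP and B3LYP-D3(BJ)/def2-SVP this step's barrier moves by +1.1 kcal/mol: from 52.4 kcal/mol to 53.5 kcal/mol. Eight of ten of the 122 steps of its class computed alike show a move between -0.5 kcal/mol and +1.0 kcal/mol, with a median of +0.3 kcal/mol: this step lies over the upper end of that span. The class's median move is small, +0.3 kcal/mol, so it is the allowance that counts; the barrier at B3LYP-D3(BJ)/def2-SVP of a next step computed alike is estimated by its barrier at B3LYP/def2-SVP with the class's median added, give or take 0.8 kcal/mol: the sum lay that near in eight of ten or more of the steps counted. Taken as it is, this step's barrier at B3LYP/def2-SVP misses the one at B3LYP-D3(BJ)/def2-SVP by 1.1 kcal/mol; with the median added it reads 52.7 kcal/mol and misses by 0.8 kcal/mol: within the allowance; the allowance is the longer of the span's two sides from the median, so a step beyond the end nearer the median can still lie within the allowance. This step belongs to the 122 steps counted.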